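`C[CH2:8][OH:5].COC[C:1](c1ccoc1)=[O:7]`

Notes on this one, for later. Start with the drawing. On the left stands ethanol: C8 carries a methyl group, O5, H8 and one further hydrogen, and O5 carries H5. Beside it sits a ketone: C1 is double-bonded to O7 and carries a furan ring on one side and a methoxymethyl group on the other. Neither C1 nor O7 carries a hydrogen on the left, so both hydrogens that arrive there come from ethanol. The whole step as drawn: `C[CH2:8][OH:5].COC[C:1](c1ccoc1)=[O:7]>>C[CH:8]=[O:5].COC[C@H:1](c1ccoc1)[OH:7]`. As drawn, from left to right, this step is an uncatalysed transfer of two hydrogens from an alcohol to a carbonyl group.

Now the bookkeeping. H8 leaves C8 and lands on C1, so H8-C8 breaks and H8-C1 forms. H5 leaves O5 and lands on O7, so O5-H5 breaks and H5-O7 forms. That makes two bonds that form and two that break, with one hydrogen going from carbon to carbon and the other from oxygen to oxygen, in the same step. C8-O5 rises to a double bond, which gives acetaldehyde on the right. C1-O7 drops to a single bond. On the right, C1 holds the former H8, O7, the ring and the methoxymethyl group, four different groups, and O7 holds the former H5. The methyl group, the furan ring and the methoxymethyl group stay unchanged in the drawing.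

Before following the path, the conventions for these notes. What follows is electronic energy at B3LYP-D3(BJ)/def2-SVP in the gas phase, with each barrier counted from the complex of the two partners, wherever nothing else is named. Charges are IAO charges and bond orders are Wiberg bond orders in the IAO basis.

Take H8 and H5 and the four bonds they belong to, as they stand in the calculation: at 5% of the stretch of the path in which the bonds change, the electronic energy at B3LYP-D3(BJ)/def2-SVP in the gas phase is 11.5 kcal/mol above the complex of the two partners, with H8-C1 at 1.90 Å (bond order 0.05), H5-O7 at 1.61 Å (0.12), H8-C8 at 1.11 Å (0.88), O5-H5 at 0.98 Å (0.76).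

Where does the transition state lie? The transition state lies at 48% of the stretch of the path in which the bonds change. The saddle point carries a barrier that comes to 31.0 kcal/mol above the complex of the two partners, in electronic energy at B3LYP-D3(BJ)/def2-SVP in the gas phase. Beside it stands a barrier that comes to 35.1 kcal/mol above the complex of the two partners, in electronic energy at ωB97M-V/def2-TZVP//B3LYP-D3(BJ)/def2-SVP in the gas phase.

Do H5-O7 and H8-C1 change together, or one after the other? Along the path H5-O7 and H8-C1 change together.

Then look again at H8-C1, H5-O7, H8-C8 and O5-H5: at 77% of the stretch of the path in which the bonds change, the electronic energy at B3LYP-D3(BJ)/def2-SVP in the gas phase is 20.1 kcal/mol above the complex of the two partners, with H8-C1 at 1.12 Å (bond order 0.79), H5-O7 at 0.99 Å (0.73), H8-C8 at 1.67 Å (0.12), O5-H5 at 1.56 Å (0.14). At 77% of that stretch the path is not yet at its end: the energy there lies 15.4 kcal/mol above the minimum at the product end of the path. The calculation gives a reaction energy of 4.7 kcal/mol between the minima at the two ends of the path, in electronic energy at B3LYP-D3(BJ)/def2-SVP in the gas phase.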